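The two reactions start from one molecule, `C[N+:5](=[CH2:4])[N-:7]C(=O)C(F)(F)F`, in which a methyl group sits on N5 and a trifluoroacetyl group sits on N7, with C4 as a bare methylene end. Its partner is a terminal alkyne: `FC[C:1]#[CH:2]` in the fluoro member and `FC(F)(F)C[C:1]#[CH:2]` in the trifluoromethyl member. In both, C2 carries hydrogen and C1 carries the varied group, a fluoromethyl group in the first and a trifluoroethyl group in the second. The reaction as drawn for the fluoro member is `C[N+:5](=[CH2:4])[N-:7]C(=O)C(F)(F)F.FC[C:1]#[CH:2]>>C[N:5]1[CH2:4][CH:2]=[C:1](CF)[N:7]1C(=O)C(F)(F)F`. C4-C2 forms and N7-C1 forms, C1-C2 drops from a triple to a double bond, and C4-N5 drops to a single bond. The product `C[N:5]1[CH2:4][CH:2]=[C:1](CF)[N:7]1C(=O)C(F)(F)F` contains a five-membered ring, and its trifluoromethyl counterpart `C[N:5]1[CH2:4][CH:2]=[C:1](CC(F)(F)F)[N:7]1C(=O)C(F)(F)F` contains the same ring. The varied group stands directly on C1, an atom that gains a bond, and the change itself lies inside that group: the fluorine stands on the carbon bonded to C1 in the fluoro member, and the three fluorines stand on the carbon beyond it in the other.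

The forecaster reasoned that distance would even out the pull of one near fluorine and three remote ones on the alkyne carbons. It expected the orbital matching with the dipole to stay much the same in both. The forecaster thought that the surroundings of the forming N7-C1 bond would decide the matter. It thought the larger trifluoroethyl group would get in the way of that bond more than the compact fluoromethyl group. The forecaster reasoned that the fluorine of the fluoromethyl group could sit close to the positive central nitrogen of the dipole, and that this contact would be mildly stabilising. The forecaster concluded that the fluoro member would have the lower barrier, and it guessed a figure for the gap.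

Energies are given in electronic energy at ωB97M-V/def2-TZVP//B3LYP-D3(BJ)/def2-SVP in the gas phase and a barrier is counted from the separated molecules, unless something else is named. The blind forecast that the fluoro member would have the lower barrier holds: the barrier in electronic energy above the separated molecules at ωB97M-V/def2-TZVP//B3LYP-D3(BJ)/def2-SVP in the gas phase for the trifluoromethyl member, 14.0 kcal/mol, is higher than that for the fluoro member, 12.4 kcal/mol. As for the size of the gap, the blind forecast of 1.2 kcal/mol for the gap by which the fluoro member would lie below the other, both barriers taken in electronic energy above the separated molecules at ωB97M-V/def2-TZVP//B3LYP-D3(BJ)/def2-SVP in the gas phase, came out 0.4 kcal/mol too small, which counts as a hit. Between the two members, the barrier in electronic energy above the separated molecules at ωB97M-V/def2-TZVP//B3LYP-D3(BJ)/def2-SVP in the gas phase of the trifluoromethyl member lies 1.6 kcal/mol above that of the fluoro member.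

Turning to the transition states, bond orders are Wiberg bond orders in the IAO basis, at B3LYP-D3(BJ)/def2-SVP. The bonds to ask about are N7-C1, which closes on the atom that bears the varied group, then C4-C2. The two members are about the same in the C4-C2 distance, the N7-C1 distance, the mean share of their change in bond order that the two forming bonds have made and the synchronicity, all at the transition state. As for the position along the path, the transition state is early in both members. Where the step ends, the reaction energy in electronic energy between the separate, relaxed molecules of the two sides at ωB97M-V/def2-TZVP//B3LYP-D3(BJ)/def2-SVP in the gas phase for the fluoro member, -61.6 kcal/mol, and that for the trifluoromethyl member, -61.0 kcal/mol, are about the same. For the reader to set against that gap between the barriers, the barrier in electronic energy above the separated molecules at B3LYP-D3(BJ)/def2-SVP in the gas phase for the fluoro member, 7.0 kcal/mol, and that for the trifluoromethyl member, 7.8 kcal/mol, are about the same.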